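Two new bonds have to be made in `O=[C:6]=[CH2:3].FC=[C:1]=[O:7]>>O=[C:6]1[CH2:3]/[C:1](=C\F)[O:7]1`: C3-C1 and C6-O7. Nothing comes apart outright. C3-C6 drops to a single bond, and C1-O7 drops to a single bond. Can you see where each atom starts? C3 is the methylene carbon of `[CH2:3]=[C:6]=O` and C6 is its central carbon, while C1 is the central carbon of `[O:7]=[C:1]=CF` and O7 is the oxygen on C1. Follow those atoms round and you reach `O=[C:6]1[CH2:3]/[C:1](=C\F)[O:7]1`, with a four-membered ring of C6, C3, C1 and O7. As drawn, from left to right, this step is a [2+2] cycloaddition of two ketenes to a 4-alkylidene beta-lactone (the diketene type).

The saddle point and the minima on both sides were optimised at B3LYP-D3(BJ)/def2-SVP, and every other level you meet today is a single point on those structures. That leaves three questions for you. How high is the barrier at the level of the optimisation? What does each other level give for this same saddle point? And how far does each of those numbers lie from the first one? Unless something else is named, an energy here is an electronic energy at B3LYP-D3(BJ)/def2-SVP in the gas phase, and a barrier is counted from the separated molecules.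

So, the first question. The calculation finds a barrier in electronic energy above the separated molecules at B3LYP-D3(BJ)/def2-SVP in the gas phase that comes to 8.6 kcal/mol. Now keep the basis set and leave out the dispersion term, and you have a barrier in electronic energy above the separated molecules at B3LYP/def2-SVP//B3LYP-D3(BJ)/def2-SVP in the gas phase that comes to 12.3 kcal/mol. Put the dispersion term back, take a different basis set, and you find a barrier in electronic energy above the separated molecules at B3LYP-D3(BJ)/def2-TZVP//B3LYP-D3(BJ)/def2-SVP in the gas phase that comes to 10.6 kcal/mol. Three further levels use that same basis set. The first of them brings a barrier in electronic energy above the separated molecules at M06-2X/def2-TZVP//B3LYP-D3(BJ)/def2-SVP in the gas phase that comes to 11.0 kcal/mol. The second has a barrier in electronic energy above the separated molecules at PBE0-D3(BJ)/def2-TZVP//B3LYP-D3(BJ)/def2-SVP in the gas phase that comes to 6.2 kcal/mol. The third gives you a barrier in electronic energy above the separated molecules at ωB97X-D/def2-TZVP//B3LYP-D3(BJ)/def2-SVP in the gas phase that comes to 11.7 kcal/mol.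

What about the two ends of the step? Take the same levels in the same order. You start from a reaction energy of -39.0 kcal/mol in electronic energy between the separate, relaxed molecules of the two sides at B3LYP-D3(BJ)/def2-SVP in the gas phase. Leaving out the dispersion term brings a reaction energy of -36.1 kcal/mol in electronic energy between the separate, relaxed molecules of the two sides at B3LYP/def2-SVP//B3LYP-D3(BJ)/def2-SVP in the gas phase. The change of basis set brings a reaction energy of -32.6 kcal/mol in electronic energy between the separate, relaxed molecules of the two sides at B3LYP-D3(BJ)/def2-TZVP//B3LYP-D3(BJ)/def2-SVP in the gas phase. Then come the three further levels, beginning with a reaction energy of -37.9 kcal/mol in electronic energy between the separate, relaxed molecules of the two sides at M06-2X/def2-TZVP//B3LYP-D3(BJ)/def2-SVP in the gas phase. The second of them has a reaction energy of -42.3 kcal/mol in electronic energy between the separate, relaxed molecules of the two sides at PBE0-D3(BJ)/def2-TZVP//B3LYP-D3(BJ)/def2-SVP in the gas phase. The third has a reaction energy of -38.0 kcal/mol in electronic energy between the separate, relaxed molecules of the two sides at ωB97X-D/def2-TZVP//B3LYP-D3(BJ)/def2-SVP in the gas phase.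

Now the last question, which sets each barrier against the level of the optimisation. What does the dispersion term do on its own? Here is its share: at B3LYP-D3(BJ)/def2-SVP, in electronic energy, the D3(BJ) dispersion term lowers the barrier, counted from the separated molecules, by 3.8 kcal/mol. And the basis set? For that step, in electronic energy in the gas phase, the change from B3LYP-D3(BJ)/def2-SVP to B3LYP-D3(BJ)/def2-TZVP//B3LYP-D3(BJ)/def2-SVP raises the barrier, counted from the separated molecules, by 2.0 kcal/mol. Turn to the three further levels in their order. For the first, in electronic energy in the gas phase, the change from B3LYP-D3(BJ)/def2-SVP to M06-2X/def2-TZVP//B3LYP-D3(BJ)/def2-SVP raises the barrier, counted from the separated molecules, by 2.4 kcal/mol. For the second, in electronic energy in the gas phase, the change from B3LYP-D3(BJ)/def2-SVP to PBE0-D3(BJ)/def2-TZVP//B3LYP-D3(BJ)/def2-SVP lowers the barrier, counted from the separated molecules, by 2.4 kcal/mol. And for the third, in electronic energy in the gas phase, the change from B3LYP-D3(BJ)/def2-SVP to ωB97X-D/def2-TZVP//B3LYP-D3(BJ)/def2-SVP raises the barrier, counted from the separated molecules, by 3.1 kcal/mol.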